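How high is the barrier when this azide closes, `Fc1ccc(-c2cn[c:5]([N:9]=[N+:8]=[N-:4])[n:6]c2)cc1>>Fc1ccc(-c2cn[c:5]3[n:9][n:8][n:4][n:6]3c2)cc1`, and what does the saddle point look like?

The forecaster pictured the terminal azide nitrogen N4 swinging toward the ring nitrogen N6. You can follow that on the drawing yourself. The azide chain runs from C5 through N9 and N8 to N4, and C5 is bonded to N6 in the ring. The reactant has one six-membered ring that bears the azide and a second six-membered ring that bears the fluorine. On the right-hand side of the arrow, a five-membered ring stands fused to the ring with two nitrogens. Comparing the two sides, N6-N4 is the one new bond, and no bond is drawn as breaking.

As drawn, from left to right, this step is an azide-tetrazole ring closure.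

What would the closure cost, judging from the structures alone? The forecaster reasoned that the lone pair on N6 would attack the terminal nitrogen as a nucleophile attacks an electrophile. It argued that the azide would have to turn N4 toward N6. The forecaster assumed that the bent transition structure would give up part of the stabilisation of the azide. The forecaster reasoned that the other ring nitrogen would pull density away from N6 and that the barrier would be pushed upward. The fluorophenyl group was thought to be too remote to matter. The forecaster inferred one figure for the barrier from these costs.

Then there is the geometry. The forecaster pictured N6 and N4 starting apart in the reactive arrangement and ending at the length of a ring bond. It reasoned that the transition state would place N6-N4 about midway along that coordinate; it concluded that the transition state would be central. The forecaster inferred a single length for N6-N4 at that point.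

Now let us turn to the calculation and take your questions in the order you asked them. What follows is electronic energy at ωB97M-V/def2-TZVP on geometries from B3LYP-D3(BJ)/def2-SVP in the gas phase wherever nothing else is named, with each barrier counted from the minimum at the reactant end of the path. The saddle point on this path has a single imaginary frequency of 311i cm-1. The path runs in one stage.

On the height of the climb, on the geometries optimised at B3LYP-D3(BJ)/def2-SVP, the saddle point's and those of the minima on both sides, the barrier in electronic energy above the minimum at the reactant end of the path in the gas phase comes to 24.9 kcal/mol at B3LYP-D3(BJ)/def2-SVP, 22.0 kcal/mol at B3LYP-D3(BJ)/6-31G(d), 25.4 kcal/mol at M06-2X/6-31G(d), 25.1 kcal/mol at PBE0-D3(BJ)/def2-SVP and 24.1 kcal/mol at ωB97M-V/def2-TZVP. The blind forecast of 24.0 kcal/mol for the barrier in electronic energy above the minimum at the reactant end of the path at ωB97M-V/def2-TZVP//B3LYP-D3(BJ)/def2-SVP in the gas phase was 0.1 kcal/mol too low, which counts as a hit. The whole step comes with a reaction energy in electronic energy between the minima at the two ends of the path at ωB97M-V/def2-TZVP//B3LYP-D3(BJ)/def2-SVP in the gas phase that comes to 1.0 kcal/mol.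

Next comes the distance that closes the ring. The optimised structures give an N6-N4 distance of 1.35 Å at the product end of the path, along with an N6-N4 distance of 1.93 Å at the transition state. The forecast of 1.92 Å for N6-N4 was 0.01 Å too short, which counts as a hit.

For your second question, the bond orders are of Wiberg's kind, in the IAO basis and the charges are IAO charges, at B3LYP-D3(BJ)/def2-SVP. On the ring nitrogen the calculation has -0.33 e on N6 at the reactant end of the path, then -0.19 e on N6 at the transition state. On the azide end it has -0.12 e on N4 at the reactant end of the path, then -0.06 e on N4 at the transition state. The saddle point carries a bond order of 0.48 for N6-N4, beside a bond order of 1.21 for C5-N9 and a bond order of 2.07 for N8-N4. N6-N4 has made 39% of its change in bond order. The blind forecast that the transition state would be central does not hold: the saddle point is early.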